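Notes to self on the hydrogen transfer from `[CH3:7][OH:1]` to `C=C(O)C(N)=O`. The forecaster's first thought on seeing the structures was a double hydrogen transfer, and it pictured H7 as hydride-like and H1 as proton-like. The reacting atoms were expected to sit in a six-membered cyclic arrangement.

What the drawing says, for my own bookkeeping. The labelled reaction is `[OH:1][CH3:7].NC(=O)[C:9](O)=[CH2:2]>>[O:1]=[CH2:7].NC(=O)[CH:9](O)[CH3:2]`. In the reactants H7 is bonded to C7 and H1 to O1, both in the alcohol. In the products the former H7 is on C9 and the former H1 is on C2, both in the amide `[CH3:2][CH:9](O)C(N)=O`. C7-H7 breaks and O1-H1 breaks. H7-C9 forms and H1-C2 forms. C7-O1 rises to a double bond, which gives `C=O`. C9-C2 drops to a single bond. C9 is the carbon that bears the hydroxyl group and the amide carbon; C2 is the methylene end.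

Now the forecaster's reasoning toward the barrier. The forecaster reasoned that an alcohol handing two hydrogens to an unactivated carbon-carbon double bond without a catalyst should face a high barrier. The forecaster thought that the hydroxyl group on C9 would suit proton delivery to C2 and hydride delivery to C9. The forecaster judged that the amide group would give little help, since it would prefer the hydride at C2. It reasoned that attraction between the alcohol and the polar groups of the amide partner should stabilise the transition state against the separate reactants, so its guess was expected to sit toward the bottom of its typical range.

Then the geometry. The forecaster assumed that the hydride-like H7 would sit roughly in the middle between C7 and C9. The forecaster expected the step to release only a small amount of energy, so the transition state should be central. It expected C7-H7 to be clearly stretched, and it expected H7-C9 to be slightly the longer of the two.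

The energies are electronic energies at B3LYP-D3/TZVP in the gas phase, each side as the set optimised it, each molecule on its own: the energies and the saddle point come from the RGD1 data set, which assigned the saddle point to this reaction with a trained classifier and reports no path followed from it at a DFT level. Ours are the bond orders (Wiberg, IAO basis) and the IAO charges, at B3LYP-D3(BJ)/def2-SVP on the set's geometries.

Geometry comes ahead of the energies in these notes. At the saddle point the reacting atoms form a ring of six atoms. For the hydrogen leaving carbon, the optimised structure has C7-H7 measuring 1.20 Å at the transition state. On that distance, the forecast of 1.33 Å for C7-H7 came out 0.13 Å too long, which counts as a hit. The other side of the same hydrogen shows H7-C9 measuring 1.69 Å. The forecast of 1.42 Å for H7-C9 came out 0.27 Å too short.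

The second hydrogen, H1, is worth writing down as well. The saddle point has O1-H1 measuring 1.49 Å and H1-C2 measuring 1.19 Å. Setting the two new bonds side by side: H7-C9 at the transition state, 1.69 Å, is longer than H1-C2, 1.19 Å.

Next question for me: how far has each bond changed in bond order at the saddle point? For the H1 pair, O1-H1 has made 72% of its change in bond order at the transition state, and H1-C2 has made 69% of its change in bond order. For the H7 pair, C7-H7 has made 26% of its change in bond order, and H7-C9 has made 24% of its change in bond order. Comparing the two new bonds, H1-C2 is further along than H7-C9 at the transition state. The two bonds that only change their order come in with a bond order of 1.26 for C7-O1 at the transition state and a bond order of 1.20 for C9-C2. Over all four, on average the four forming and breaking bonds stand at 48% of their change in bond order. As for where the transition state stands, the blind forecast that the transition state would be central holds: this is a central transition state.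

Energies close these notes. The two sides differ by a reaction energy that comes to -5.3 kcal/mol. For the way back the data set has a 35.6 kcal/mol reverse barrier above the separate products. In the forward direction the calculation gives a barrier of 30.3 kcal/mol above the separate reactants. Against that number, the blind forecast of 42.0 kcal/mol for the barrier came out 11.7 kcal/mol too high. A second calculation, at the more reliable ωB97M-V/def2-TZVP//B3LYP-D3(BJ)/def2-SVP and with each molecule at its lowest located minimum, gives this step a forward barrier of 38.5 kcal/mol.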